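`N#CC/[CH:6]=[S+:8]/[O-:4].C[C:9]#[C:3]c1ccoc1>>C[C:9]1=[C:3](c2ccoc2)[C@@H:6](CC#N)[S:8][O:4]1`

`N#CC/[CH:6]=[S+:8]/[O-:4].C[C:9]#[C:3]Br>>C[C:9]1=[C:3](Br)[C@H:6](CC#N)[S:8][O:4]1`

The pair shown is made of two reactions of a single class: each time, from left to right as drawn, a 1,3-dipolar cycloaddition of a sulfine (a thiocarbonyl oxide) to an alkyne.

The single change between the two structures is the group on C3: the 3-furyl member carries a 3-furyl group there, joined through a ring carbon, and the bromo member carries a bromine atom. On the left-hand side of each reaction stand two separate molecules. One is the sulfine, the same in both members: C6 bears a cyanomethyl group and a hydrogen and is double-bonded to S8, and S8 holds O4, with a formal positive charge on S8 and a formal negative charge on O4. The other is the alkyne, in which C3 and C9 share a triple bond and C9 bears a methyl group. On the right-hand side of each reaction stands one molecule, with a five-membered ring of C3, C6, S8, O4 and C9. This side has two new bonds, C6-C3 and O4-C9. The C6-S8 double bond drops to a single bond, C3-C9 is a double bond in the ring, and the formal charges on S8 and O4 are gone. The changed group is bonded directly to C3 on both sides: on the left to an alkyne carbon, on the right to the ring carbon bonded to C6 and C9.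

Both reaction energies are defined alike: the difference between the separate, relaxed molecules of the two sides, with the left-hand side subtracted; two reaction energies within 1.0 kcal/mol of each other are too close to call; otherwise the more negative one is named as the lower; the four numbers rest on the structures optimised at B3LYP-D3(BJ)/def2-SVP; the four reaction energies are electronic energies, computed for the gas phase.

The reaction energies at B3LYP/def2-SVP are -56.2 kcal/mol (the 3-furyl member) and -64.3 kcal/mol (the bromo member): the bromo member is lower in reaction energy by 8.1 kcal/mol.

For the reaction energy at B3LYP-D3(BJ)/def2-SVP the calculation returns -67.0 kcal/mol for the 3-furyl member and -73.7 kcal/mol for the bromo member; the two differ by 6.7 kcal/mol, with the bromo member the lower.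

The difference, the bromo member's reaction energy less the 3-furyl member's, is what a formal exchange would cost or give: the bromo member's reaction forwards together with the 3-furyl member's backwards.

The 3-furyl member's reaction energy shifts by -10.8 kcal/mol between B3LYP/def2-SVP and B3LYP-D3(BJ)/def2-SVP; the bromo member's shifts by -9.4 kcal/mol; the difference was -8.1 kcal/mol and becomes -6.7 kcal/mol: a change of 1.4 kcal/mol.

For 617 counted pairs from 500 reactions of the class, this change of level shifts a reaction energy by 8.3 kcal/mol and the difference within a pair by 0.7 kcal/mol, median sizes; in eight pairs out of ten the difference changes by at most 1.3 kcal/mol; a lower member is named at B3LYP/def2-SVP in 467 pairs; at B3LYP-D3(BJ)/def2-SVP that member stays lower in 425, gives way in 1, and the call is too close in 41; this pair is one of the pairs counted for the class.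

For a pair of the class that was not counted, the difference at B3LYP/def2-SVP serves as the estimate at B3LYP-D3(BJ)/def2-SVP, to within 1.3 kcal/mol eight times out of ten; of the 467 ranked pairs the ranking survives in 425; single reaction energies are shifted at least twice as much, 8.3 kcal/mol against 0.7 kcal/mol in the median; what is measured is the change of level, not the error of either level.

For this pair the rule is off by 1.4 kcal/mol, a miss outside the 1.3 kcal/mol that covers eight pairs in ten; at B3LYP/def2-SVP as at B3LYP-D3(BJ)/def2-SVP, the lower reaction energy belongs to the bromo member.

How often such an estimate holds was counted on some computed cases of the class; for further cases it may hold less often.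

The def2-SVP basis is too small for the bonds of oxidised sulfur. On the same geometries the more reliable ωB97M-V/def2-TZVP gives reaction energies of -55.7 kcal/mol for the 3-furyl member and -62.0 kcal/mol for the bromo member.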